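Drawn structures first: `c12S(=O)(N(C(=O)N(C[C:9]#[CH:1])c2csc1)Cc1ccccc1)=O.[N+:5](=[N-:3])=[N:4]C1CCCCC1>>C1CCC([n:4]2[n:5][n:3][cH:1][c:9]2CN2C(N(S(c3cscc32)(=O)=O)Cc2ccccc2)=O)CC1`. In the substrate, C1 is the terminal alkyne carbon and carries the hydrogen. C9 is the inner alkyne carbon, joined to the methylene on the ring nitrogen. In the cyclohexyl azide, N4 carries the cyclohexyl group, N5 is the central nitrogen and N3 the terminal one. Two bonds form: C1-N3 and C9-N4. The product holds a five-membered triazole ring, with the cyclohexyl group and the methylene on neighbouring ring atoms.

As drawn, the step is a cycloaddition of an azide to a terminal alkyne that gives the 1,5-triazole.

The forecaster saw the drawings, the changing bonds, the method and the questions, and no number. The forecaster reasoned that the alkyne is essentially unactivated. It thought that the methylene substituent would give mild inductive withdrawal and no conjugation with the triple bond. The forecaster expected neither partner to have strongly polarised frontier orbitals. It reasoned that the cost of bending the azide and the alkyne would dominate the barrier. The forecaster argued that counting from the bound partners would add a few units, since their attraction would be lost. It also expected the meeting of the secondary cyclohexyl group with the propargylic methylene to add to the barrier.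

For the geometry, the forecaster reasoned that a strongly exothermic step would have an early transition state with both forming bonds long. It expected small asynchronicity. The forecaster thought that N4 would normally bond slightly ahead, but that the substituents on N4 and C9 would hold that contact back. It expected the other end, C1 to N3, to approach more closely, and C9-N4 should be slightly longer than C1-N3.

Now the calculation. The structures and energies were computed with OrbMol v2, which is a neural network potential. The potential imitates ωB97M-V/def2-TZVPD. A small network trained on related steps at the potential's target DFT level corrected geometries and energies alike. The scale is gas-phase electronic energy, from the two partners' complex.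

Between reactants and product the calculation yields a -72.2 kcal/mol reaction energy between the minima at either end. The step itself has an activation barrier of 21.0 kcal/mol. The blind guess of 24.0 kcal/mol for the barrier ended up 3.0 kcal/mol too high. Only one starting arrangement and conformer of the partners was followed.

Next, the bonds. The charges and the Wiberg bond orders come from GFN2-xTB. The bonds inside the two partners show a C1-C9 bond order of 2.58 in the transition structure, an N4-N5 bond order of 1.49 and an N5-N3 bond order of 2.06. The two new bonds carry a C1-N3 bond order of 0.29 and a C9-N4 bond order of 0.25.

The product has a C1-N3 distance of 1.35 Å at the path's product end and C9-N4 at 1.35 Å at the path's end. The calculation places C1-N3 at 2.13 Å at the transition state. The forecast of 2.17 Å for C1-N3 was 0.04 Å too long. Then comes C9-N4 at 2.13 Å at the transition state. The guess of 2.23 Å for C9-N4 came out 0.10 Å too long.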